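What could the forecaster see, and what not? It had the drawn structures, the list of bonds that change and the question put to it. It had no energy, no length and no bond order from the calculation.

What do the structures themselves say? The reactant is `C/[C:5](=[C:2](\N)[CH3:1])[CH2:3][OH:8]`. It carries a hydroxymethyl group on C5 and both an amino group and the methyl carbon C1 on C2. The whole step reads `C/[C:5](=[C:2](\N)[CH3:1])[CH2:3][OH:8]>>[O:8]=[CH2:3].[CH4:1].C[C:5]#[C:2]N`. One molecule gives three: `[CH2:3]=[O:8]`, `[CH4:1]` and `C[C:5]#[C:2]N`. The hydrogen H8 leaves the oxygen and ends on the methyl carbon: O8-H8 breaks and C1-H8 forms. C3-C5 breaks and C1-C2 breaks as well. C3-O8 rises to a double bond, and C2-C5 rises from a double to a triple bond. The reacting atoms H8, O8, C3, C5, C2 and C1 make up a ring of six atoms.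

How high did the forecaster think the barrier would be? The forecaster reasoned that two carbon-carbon single bonds must be cleaved with no help from any activating feature. It argued that the hydrogen would be delivered to a saturated methyl carbon, and that a methyl group leaving as methane should be a very poor partner for such a transfer. The forecaster thought the amino group could loosen the bond to the methyl carbon, but it held that this help would not change the basic cost. Its guess for the barrier was built on these grounds.

Where on the path did it expect the transition state? The forecaster reasoned that the new multiple bonds would not repay the bonds given up. It concluded that the saddle point should be late, with both breaking carbon-carbon bonds stretched and the hydrogen largely handed over.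

Which of the two carbon-carbon bonds did it expect to be stretched further? The forecaster argued that the bond to the hydroxymethyl carbon should be assisted by the oxygen lone pair as the carbonyl develops. It reasoned that the bond to the methyl carbon would have to wait for the hydrogen to arrive. It therefore expected the methyl bond to be the slightly longer of the two at the saddle point.

What geometry does the calculation find? Both carbon-carbon bonds start alike, with a C3-C5 distance of 1.51 Å at the reactant end of the path and a C1-C2 distance of 1.51 Å. The saddle point shows lengths of 1.23 Å for C1-H8 and 1.41 Å for O8-H8 and 1.61 Å for C3-C5 and 2.46 Å for C1-C2 at the transition state. It carries a single imaginary frequency of 705i cm-1.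

How far has each bond changed there? For what comes next, charges are IAO charges and bond orders are Wiberg bond orders in the IAO basis, at B3LYP-D3(BJ)/def2-SVP. The calculation gives C1-C2 with a bond order of 0.20 at the transition state and C3-C5 with a bond order of 0.83. Around the hydrogen it gives C1-H8 with a bond order of 0.65 and O8-H8 with a bond order of 0.26. In terms of progress, C1-C2 has covered 81% of the way to its product bond order, while C3-C5 has covered 19% of the way to its product bond order. As for the sequence, along the path C3-C5 lags behind C1-C2. Over the whole set, the four forming and breaking bonds have made 59% of their change in bond order on average at the transition state.

What moves in the imaginary mode? Of the stretching of the four forming and breaking bonds in the imaginary mode, O8-H8 makes up 60%, and of the stretching of the four forming and breaking bonds in the imaginary mode, C1-H8 makes up 30%.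

What does the climb cost? On the convention: barriers are counted from the minimum at the reactant end of the path; unless something else is named they are given in electronic energy, in the gas phase, at M06-2X/def2-TZVP//B3LYP-D3(BJ)/def2-SVP. The calculation gives a barrier of 97.2 kcal/mol in electronic energy above the minimum at the reactant end of the path at M06-2X/def2-TZVP//B3LYP-D3(BJ)/def2-SVP in the gas phase. For the step as a whole it gives a reaction energy of 48.5 kcal/mol in electronic energy between the minima at the two ends of the path at M06-2X/def2-TZVP//B3LYP-D3(BJ)/def2-SVP in the gas phase.

What became of each guess? On the height: the blind forecast of 68.0 kcal/mol for the barrier in electronic energy above the minimum at the reactant end of the path at M06-2X/def2-TZVP//B3LYP-D3(BJ)/def2-SVP in the gas phase came out 29.2 kcal/mol too low. On the place of the saddle point: the blind forecast that the transition state would be late does not hold: this is a central transition state. On the bond to the hydroxymethyl carbon: the blind forecast of 2.05 Å for C3-C5 at the transition state came out 0.44 Å too long. On the bond to the methyl carbon: the forecast of 2.15 Å for C1-C2 came out 0.31 Å too short.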